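Notes on one swap in an ester elimination, for rereading later.

Read the drawing before anything else: `C[C:2](=[O:3])[O:5][CH2:4][CH2:8]c1ncco1>>C[C:2]([OH:3])=[O:5].c1coc([CH:8]=[CH2:4])n1`. C4 carries O5 of the ester group, and C8 next to it carries H8 and the oxazol-2-yl ring. Going across, H8-O3 forms while H8-C8 and C4-O5 break. C8-C4 rises to a double bond, O5-C2 rises to a double bond and C2-O3 drops to a single bond. The reacting atoms form a ring of six atoms at the transition state.

The comparison compound is `C[C:2](=[O:3])[O:5][CH2:4][CH2:8]c1ccco1`, with a 2-furyl ring on C8 in place of the oxazol-2-yl ring of `C[C:2](=[O:3])[O:5][CH2:4][CH2:8]c1ncco1`. That group is bonded to C8, an atom that loses H8. In the oxazol-2-yl ring the attachment carbon sits between a ring nitrogen and a ring oxygen; in the 2-furyl ring it sits between a ring carbon and a ring oxygen.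

The forecaster reasoned that C8 would carry some developing negative character as it gives up H8. The forecaster argued that a group on C8 should act mainly by stabilising that charge and easing the loss of H8. It thought the ring oxygen of the 2-furyl group would be a strong pi donor and do little for that charge. It reasoned that the imine-like nitrogen of the oxazol-2-yl group would make that ring a pi acceptor able to stabilise the charge. The forecaster expected the oxazol-2-yl member to have the lower barrier, and it guessed a figure for the gap as well.

What follows is electronic energy at ωB97M-V/def2-TZVP on geometries from B3LYP-D3(BJ)/def2-SVP in the gas phase wherever nothing else is named, with each barrier counted from the reactant at its lowest located minimum. The ordering of the pair: the blind forecast that the oxazol-2-yl member would have the lower barrier holds: the barrier in electronic energy above the reactant at its lowest located minimum at ωB97M-V/def2-TZVP//B3LYP-D3(BJ)/def2-SVP in the gas phase for the 2-furyl member, 50.2 kcal/mol, is higher than that for the oxazol-2-yl member, 46.5 kcal/mol. The blind forecast of 1.5 kcal/mol for the gap by which the oxazol-2-yl member would lie below the other, both barriers taken in electronic energy above the reactant at its lowest located minimum at ωB97M-V/def2-TZVP//B3LYP-D3(BJ)/def2-SVP in the gas phase, came out 2.2 kcal/mol too small.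

With the group on C8 as the one change, the barrier in electronic energy above the reactant at its lowest located minimum at ωB97M-V/def2-TZVP//B3LYP-D3(BJ)/def2-SVP in the gas phase of the 2-furyl member lies 3.7 kcal/mol above that of the oxazol-2-yl member.

Now the two transition states. By bond order is meant the Wiberg bond order in the IAO basis, by charge the IAO charge, at B3LYP-D3(BJ)/def2-SVP. The group stands on C8. The bond to ask about next is H8-C8: at the transition state of the oxazol-2-yl member, H8-C8 is further along than C4-O5. Then the oxygen end of the hydrogen transfer: at the transition state of the oxazol-2-yl member, C4-O5 is less advanced than H8-O3. Across the pair, the two members are about the same in the mean share of their change in bond order that the three forming and breaking bonds have made, the charge on H8 and the charge on C4, all at the transition state. On position along the path, the transition state is central in both members. How evenly the bonds change: the synchronicity at the transition state of the 2-furyl member, 0.95, is larger than that at the transition state of the oxazol-2-yl member, 0.89.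

Next the atoms themselves. At the carbon bearing the ring, the charge on C8 at the transition state of the oxazol-2-yl member, -0.39 e, is more negative than that at the transition state of the 2-furyl member, -0.36 e. At the ester oxygen, the charge on O5 at the transition state of the 2-furyl member, -0.42 e, is more negative than that at the transition state of the oxazol-2-yl member, -0.38 e.

Where the step ends: the reaction energy in electronic energy between the separate, relaxed molecules of the two sides at ωB97M-V/def2-TZVP//B3LYP-D3(BJ)/def2-SVP in the gas phase for the oxazol-2-yl member, 16.1 kcal/mol, and that for the 2-furyl member, 15.3 kcal/mol, are about the same.

Finally, the barrier pair from the geometry's own method: the barrier in electronic energy above the reactant at its lowest located minimum at B3LYP-D3(BJ)/def2-SVP in the gas phase for the oxazol-2-yl member, 42.9 kcal/mol, is lower than that for the 2-furyl member, 45.7 kcal/mol.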